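`C/[C:9]([C:1](N)=[C:2]=O)=[CH:5]/N`

One bond has to be made: C5-C2 forms, joining the carbon that bears the amino group at the end of the chain to the carbon that carries the oxygen. No bond is broken outright. The open-chain starting material is `C/[C:9]([C:1](N)=[C:2]=O)=[CH:5]/N`, and the product of the closure is `C[C:9]1=[C:1](N)[C:2](=O)[C@H:5]1N`.

What happens to the bonds that lie between the two ends? C1-C2 drops to a single bond, C1-C9 rises to a double bond, and C9-C5 drops to a single bond. The carbon-oxygen double bond stays as drawn, and C5 becomes a stereocentre with four different neighbours.

What does the saddle point look like? The reacting atoms C2, C1, C9 and C5 form a ring of four atoms there.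

How high is the climb to that point, and how does the number depend on the level at which it is evaluated? A convention is needed for that: the level is B3LYP-D3(BJ)/def2-SVP in the gas phase and the energies are given in electronic energy, unless something else is named; a barrier is counted from the minimum at the reactant end of the path. The saddle point and the minima on both sides were optimised at that level, and the other levels are single points on those structures.

What does leaving out the dispersion correction, with the basis set kept, do to the number? The calculation gives this answer: set against B3LYP-D3(BJ)/def2-SVP, B3LYP/def2-SVP//B3LYP-D3(BJ)/def2-SVP moves the barrier, counted from the minimum at the reactant end of the path, by 0.1 kcal/mol, which counts as about the same, both in electronic energy in the gas phase.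

What does the next level do? Here the calculation shows that, set against B3LYP-D3(BJ)/def2-SVP, M06-2X/def2-TZVP//B3LYP-D3(BJ)/def2-SVP raises the barrier, counted from the minimum at the reactant end of the path, by 4.5 kcal/mol, both in electronic energy in the gas phase.

And the third of the other levels? Again from the same starting level, set against B3LYP-D3(BJ)/def2-SVP, ωB97M-V/def2-TZVP//B3LYP-D3(BJ)/def2-SVP raises the barrier, counted from the minimum at the reactant end of the path, by 3.0 kcal/mol, both in electronic energy in the gas phase.

Which barriers stand behind these shifts? In the same order of levels, the calculation finds that the barrier in electronic energy above the minimum at the reactant end of the path in the gas phase, always with the saddle point and the minima on both sides as optimised at B3LYP-D3(BJ)/def2-SVP, comes to 25.5 kcal/mol at B3LYP-D3(BJ)/def2-SVP, 25.5 kcal/mol at B3LYP/def2-SVP, 30.0 kcal/mol at M06-2X/def2-TZVP and 28.5 kcal/mol at ωB97M-V/def2-TZVP.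

Where does the closed ring lie relative to the open chain? At the geometry's own level the calculation gives a -10.9 kcal/mol reaction energy in electronic energy between the minima at the two ends of the path at B3LYP-D3(BJ)/def2-SVP in the gas phase. With the dispersion correction left out it gives a -11.5 kcal/mol reaction energy in electronic energy between the minima at the two ends of the path at B3LYP/def2-SVP//B3LYP-D3(BJ)/def2-SVP in the gas phase. The next level yields a -10.7 kcal/mol reaction energy in electronic energy between the minima at the two ends of the path at M06-2X/def2-TZVP//B3LYP-D3(BJ)/def2-SVP in the gas phase. The remaining level yields a -13.0 kcal/mol reaction energy in electronic energy between the minima at the two ends of the path at ωB97M-V/def2-TZVP//B3LYP-D3(BJ)/def2-SVP in the gas phase.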